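`C/[CH:5]=[CH:1]\N.C[C:8](=O)[O:4]O`

What happens when these two molecules react in this step, and how high is its barrier?

The bonds change in a ring of four reacting atoms, C8, C5, C1 and O4, at the saddle point of `C/[CH:5]=[CH:1]\N.C[C:8](=O)[O:4]O>>C[C:8](=O)[CH:5](C)[CH:1](N)[O:4]O`. What changes in this step is this: a carbon-carbon bond forms, a carbon-oxygen bond forms, a carbon-oxygen bond breaks and a carbon-carbon double bond becomes a single bond; the class of this step holds steps that start from two molecules, taken from a public data set and computed anew, that share one pattern of such changes with it. For the class it counts which bonds change and which of them share an atom, nothing else in the molecules; no member has more than 10 non-hydrogen atoms.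

Take the two molecules one at a time. The enamine `C/[CH:5]=[CH:1]\N` is a three-carbon chain with its double bond between C1 and C5. C1 carries the amino group and one hydrogen; C5 carries the methyl group and one hydrogen, and the drawing puts the amino and methyl groups on the same side of the double bond. The other molecule, `C[C:8](=O)[O:4]O`, is peracetic acid. Its carbonyl carbon C8 carries a methyl group, the carbonyl oxygen and a single bond to O4, the inner oxygen of the peroxide link; O4 is bonded in turn to the hydroxyl oxygen.

Now the changes, each between labelled atoms. C8-C5 forms, joining the carbonyl carbon of the acid to the methyl-bearing end of the double bond. O4-C1 forms, joining the inner peroxide oxygen to the amino-bearing end. C1-C5 drops to a single bond. C8-O4 breaks, parting the carbonyl carbon from the peroxide oxygens. In the product, C5 bears an acetyl group, a methyl group and a hydrogen, and C1 bears a hydroperoxy group, an amino group and a hydrogen.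

The two barriers are taken from the separated molecules; one level serves throughout, B3LYP-D3(BJ)/def2-SVP, for geometries and harmonic frequencies too; free energies are for ideal gases at 1 atm each, 298.15 K; in this class two molecules meet at the saddle point. A free energy of activation holds more than the electronic barrier: the changes in zero-point energy and thermal enthalpy, and the entropy change times minus the temperature. This step has an electronic barrier of 27.4 kcal/mol; in free energy it stands at 43.4 kcal/mol: a correction of +16.0 kcal/mol. The entropy term alone comes to +15.3 kcal/mol: at the saddle point two molecules move as one unit, and free motion has turned into vibration. Four in five of 170 counted steps of the class show a correction from +9.8 kcal/mol to +14.2 kcal/mol, median +12.6 kcal/mol; this step's correction lies over that range. On a further step of the class add 12.6 kcal/mol to the electronic barrier and keep a margin of 2.8 kcal/mol: that held in at least four of five counted steps. Here: 40.0 kcal/mol by the sum, 43.4 kcal/mol by the calculation: 3.4 kcal/mol apart, outside the margin.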